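Look at what is drawn here: `O=[S@:2](c1ccncc1)[O:3][CH2:1][C:8]#[CH:5]>>O=[S@@:2](c1ccncc1)([CH:5]=[C:8]=[CH2:1])=[O:3]`. On the left, S2 carries a pyridine ring, an oxygen drawn double and O3, and O3 is bonded to the methylene carbon C1. Next to C1 stands C8, and a triple bond joins C8 to C5, the terminal carbon with one hydrogen. On the right, S2 holds the same ring and two oxygens drawn double, and it is bonded to C5. What must change? C5-S2 forms and C1-O3 breaks. C8-C1 rises to a double bond, and O3-S2 rises to a double bond. C5-C8 is triple on the left and double on the right. As drawn, from left to right, this step is a [2,3] rearrangement of a propargyl sulfinate to an allenyl sulfone.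

The saddle point and the minima on both sides were optimised at B3LYP-D3(BJ)/def2-SVP, and at the saddle point the reacting atoms form a ring of five atoms. Every other level here is a single point on those geometries. So what do you want to know? How high is the barrier, and how far does that number differ from level to level? What happens to the reaction energy across the same levels?

Let us fix the convention. Unless something else is named, an energy here is an electronic energy at B3LYP-D3(BJ)/def2-SVP in the gas phase, and a barrier is counted from the reactant at its lowest located minimum.

Begin with the level that shares its basis set with the reference. With B3LYP-D3(BJ)/def2-SVP as the reference, ωB97X-D/def2-SVP//B3LYP-D3(BJ)/def2-SVP gives a barrier, counted from the reactant at its lowest located minimum, that is 1.3 kcal/mol higher, in electronic energy in the gas phase. Now keep that name and change the basis set. What is the shift there? With B3LYP-D3(BJ)/def2-SVP as the reference, ωB97X-D/def2-TZVP//B3LYP-D3(BJ)/def2-SVP gives a barrier, counted from the reactant at its lowest located minimum, that is 5.5 kcal/mol lower, in electronic energy in the gas phase. Two names remain, each with the basis set of the last level. Take M06-2X/def2-TZVP next. With B3LYP-D3(BJ)/def2-SVP as the reference, M06-2X/def2-TZVP//B3LYP-D3(BJ)/def2-SVP gives a barrier, counted from the reactant at its lowest located minimum, that is 2.1 kcal/mol lower, in electronic energy in the gas phase. And the remaining name? With B3LYP-D3(BJ)/def2-SVP as the reference, PBE0-D3(BJ)/def2-TZVP//B3LYP-D3(BJ)/def2-SVP gives a barrier, counted from the reactant at its lowest located minimum, that is 11.4 kcal/mol lower, in electronic energy in the gas phase.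

Those are the shifts; what are the barriers themselves? You start at the reference, where the step has a 32.9 kcal/mol barrier in electronic energy above the reactant at its lowest located minimum at B3LYP-D3(BJ)/def2-SVP in the gas phase. Taking the levels in the same order, the step has a 34.2 kcal/mol barrier in electronic energy above the reactant at its lowest located minimum at ωB97X-D/def2-SVP//B3LYP-D3(BJ)/def2-SVP in the gas phase. Then comes a 27.4 kcal/mol barrier in electronic energy above the reactant at its lowest located minimum at ωB97X-D/def2-TZVP//B3LYP-D3(BJ)/def2-SVP in the gas phase. The third of the other levels gives a 30.8 kcal/mol barrier in electronic energy above the reactant at its lowest located minimum at M06-2X/def2-TZVP//B3LYP-D3(BJ)/def2-SVP in the gas phase. The remaining level gives a 21.5 kcal/mol barrier in electronic energy above the reactant at its lowest located minimum at PBE0-D3(BJ)/def2-TZVP//B3LYP-D3(BJ)/def2-SVP in the gas phase.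

Now the two ends of the step, `C#CCO[S@](=O)c1ccncc1` and `C=C=CS(=O)(=O)c1ccncc1`, in the same order of levels. The reference gives a reaction energy of -1.6 kcal/mol in electronic energy between the reactant and the product, each at its lowest located minimum at B3LYP-D3(BJ)/def2-SVP in the gas phase. Next stands a reaction energy of -2.6 kcal/mol in electronic energy between the reactant and the product, each at its lowest located minimum at ωB97X-D/def2-SVP//B3LYP-D3(BJ)/def2-SVP in the gas phase. Then you have a reaction energy of -16.6 kcal/mol in electronic energy between the reactant and the product, each at its lowest located minimum at ωB97X-D/def2-TZVP//B3LYP-D3(BJ)/def2-SVP in the gas phase. The third of the other levels gives a reaction energy of -11.1 kcal/mol in electronic energy between the reactant and the product, each at its lowest located minimum at M06-2X/def2-TZVP//B3LYP-D3(BJ)/def2-SVP in the gas phase. The remaining level gives a reaction energy of -19.0 kcal/mol in electronic energy between the reactant and the product, each at its lowest located minimum at PBE0-D3(BJ)/def2-TZVP//B3LYP-D3(BJ)/def2-SVP in the gas phase.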